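`C1CC1[c:1]1[n:3][n:5][cH:7][n:6][n:9]1.[CH:11]#[CH:8]`

Start with what you can see in the drawing, before any energy comes in. The azine is a six-membered ring with four nitrogens and two carbons. C1 carries a cyclopropyl group, and C7, opposite it in the ring, carries a hydrogen. What stands next to these two carbons? On C1 you find N3 and N9, and on C7 you find N5 and N6. The alkyne has two carbons, C11 and C8, each with one hydrogen.

Here is the step as drawn: `C1CC1[c:1]1[n:3][n:5][cH:7][n:6][n:9]1.[CH:11]#[CH:8]>>C1CC1[C@@:1]12[N:3]=[N:5][C@@H:7]([N:6]=[N:9]1)[CH:11]=[CH:8]2`. The step drawn here, read from left to right, is a Diels-Alder reaction of an azine with an alkyne.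

Which bonds must form? Two: C7-C11 and C1-C8. Now read the product. C1 and C7 are joined by three bridges: through N3 and N5, through N9 and N6, and through C8 and C11. N3-N5 and N6-N9 rise to double bonds, C11-C8 is drawn as a double bond, and C1-N3, C1-N9, C7-N5 and C7-N6 drop to single bonds.

The saddle point and the minima on both sides were optimised at B3LYP-D3(BJ)/def2-SVP, and every other level here is a single point on those geometries. So you have two open questions. How high is the barrier at each level? And how far does each number lie from the one at the geometry's own level?

Let us fix the convention: what follows is electronic energy at B3LYP-D3(BJ)/def2-SVP in the gas phase, with each barrier counted from the separated molecules, wherever nothing else is named. For this step the calculation finds a 14.8 kcal/mol barrier at B3LYP-D3(BJ)/def2-SVP in the gas phase, in electronic energy, above the separated molecules.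

Now the single points, one level at a time. The list opens with a 20.0 kcal/mol barrier at B3LYP/6-31G(d)//B3LYP-D3(BJ)/def2-SVP in the gas phase, in electronic energy, above the separated molecules. Next stands a 17.3 kcal/mol barrier at B3LYP-D3(BJ)/def2-TZVP//B3LYP-D3(BJ)/def2-SVP in the gas phase, in electronic energy, above the separated molecules. Another functional on that basis set brings a 17.9 kcal/mol barrier at M06-2X/def2-TZVP//B3LYP-D3(BJ)/def2-SVP in the gas phase, in electronic energy, above the separated molecules. The last single point, on the basis set of the geometries, brings an 11.3 kcal/mol barrier at PBE0-D3(BJ)/def2-SVP//B3LYP-D3(BJ)/def2-SVP in the gas phase, in electronic energy, above the separated molecules.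

What about the two ends of the path? The step comes with a -38.8 kcal/mol reaction energy at B3LYP-D3(BJ)/def2-SVP in the gas phase, in electronic energy, between the separate, relaxed molecules of the two sides. The single points then give a -35.0 kcal/mol reaction energy at B3LYP/6-31G(d)//B3LYP-D3(BJ)/def2-SVP in the gas phase, in electronic energy, between the separate, relaxed molecules of the two sides and a -34.1 kcal/mol reaction energy at B3LYP-D3(BJ)/def2-TZVP//B3LYP-D3(BJ)/def2-SVP in the gas phase, in electronic energy, between the separate, relaxed molecules of the two sides. After those stand a -35.9 kcal/mol reaction energy at M06-2X/def2-TZVP//B3LYP-D3(BJ)/def2-SVP in the gas phase, in electronic energy, between the separate, relaxed molecules of the two sides and a -48.1 kcal/mol reaction energy at PBE0-D3(BJ)/def2-SVP//B3LYP-D3(BJ)/def2-SVP in the gas phase, in electronic energy, between the separate, relaxed molecules of the two sides.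

And the shifts in the barrier? Take the levels in the same order. Going from B3LYP-D3(BJ)/def2-SVP to B3LYP/6-31G(d)//B3LYP-D3(BJ)/def2-SVP, in electronic energy in the gas phase, raises the barrier, counted from the separated molecules, by 5.2 kcal/mol. Next, going from B3LYP-D3(BJ)/def2-SVP to B3LYP-D3(BJ)/def2-TZVP//B3LYP-D3(BJ)/def2-SVP, in electronic energy in the gas phase, raises the barrier, counted from the separated molecules, by 2.5 kcal/mol. Then, going from B3LYP-D3(BJ)/def2-SVP to M06-2X/def2-TZVP//B3LYP-D3(BJ)/def2-SVP, in electronic energy in the gas phase, raises the barrier, counted from the separated molecules, by 3.1 kcal/mol. Finally, going from B3LYP-D3(BJ)/def2-SVP to PBE0-D3(BJ)/def2-SVP//B3LYP-D3(BJ)/def2-SVP, in electronic energy in the gas phase, lowers the barrier, counted from the separated molecules, by 3.5 kcal/mol.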